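The molecule has two cyclohexane rings, joined by an unsaturated carbon chain. `CC(O)(C#CC[C@@H:9](C)[C@@H:8]1[C:4]([CH3:10])([C@H:2](/[CH:7]=C/C=C2/C[C@H](C[C@H](O)C2=C)O)[CH2:5][CH2:6][CH2:3]1)[CH3:1])C` The first ring carries an exocyclic methylidene group and two hydroxyl groups, and the ring carbon beside the methylidene-bearing carbon starts a diene link that ends at C7, which is bonded to C2 of the second ring. That second ring is the moving part, C2-C5-C6-C3-C8-C4. It holds no double bond; C4 bears the methyl groups C1 and C10, and C8 bears C9, the branching carbon of a side chain that runs through an alkyne to a tertiary alcohol. The motion is a cyclohexane ring passing out of its chair. The ring atoms C5, C6 and C3 carry hydrogens alone. A neural network potential named OrbMol v2 provided energies and structures.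

The forecaster began from plain cyclohexane and asked how the substituents would shift its barrier and its twist-boat energy. The starting chair looked good but not free of strain, for C4 is quaternary between the branched carbons C2 and C8, its axial methyl C1 meets hydrogens on C5 and C3, and its equatorial methyl C10 sits gauche to C7 and C9. That crowding seemed to lift the start, and a twist-boat that splayed these groups apart promised to recover some strain, which suggested an end point somewhat below the parent's. The barrier looked less affected, since the ring could flatten mainly along the C5, C6 and C3 stretch, while the stiff torsions around C4 resisted eclipsing. Relief of the axial methyl and resistance from the quaternary centre seemed roughly to cancel, with C7 and C9 staying pseudo-equatorial. The alkyne side chain and the diol ring were judged spectators, with no hydrogen bond reaching this ring, and the forecaster committed to a barrier near the parent's and a slightly reduced endothermicity.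

This part of the answer follows the ring from its starting form to its end form. The ring begins as a chair and ends as a twist-boat. In the chair, C7 on C2 is equatorial, C9 on C8 is equatorial, C1 on C4 is axial and C10 on C4 is equatorial. The potential approximates ωB97M-V/def2-TZVPD. A chair with an axial group need not be the lower of the ring's two chairs. The total pucker of the ring moves from 0.59 Å through 0.63 Å at the saddle point to 0.79 Å. How far does the ring climb? Numbers mean gas-phase electronic energy, measured from the starting form. The path crosses an 8.9 kcal/mol barrier. The path began from a single starting conformer. On the barrier the forecaster offered 10.5 kcal/mol, which is 1.6 kcal/mol too high. The second minimum sits 5.5 kcal/mol above the first. The guess for end minus start, 5.0 kcal/mol, turned out 0.5 kcal/mol too low. The end form then has a barrier of 3.4 kcal/mol for the way back. Other ways out of this chair, and the other chair, were not computed.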